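`C=[C:5](C)[CH:7]=O.[H]/[N:9]=[CH:6]/N`

Look at the two molecules as drawn, and start with the groups on the reacting atoms. C5 carries a methyl group and, through a carbon-carbon double bond, a methylene end. Next to it stands C7, the carbon of an aldehyde group, with one hydrogen and a double bond to oxygen. In the partner, C6 carries an amino group and one hydrogen, and its double bond runs to N9, which bears one hydrogen of its own. Drawn out, the reaction is `C=[C:5](C)[CH:7]=O.[H]/[N:9]=[CH:6]/N>>C=[C:5](C)[CH:6](N)[NH:9][CH:7]=O`. In this step, as in every member of its class, a carbon-carbon bond forms, a carbon-nitrogen bond forms, a carbon-carbon bond breaks and a carbon-nitrogen double bond becomes a single bond; the members are steps that start from two molecules, all from a public data set and recomputed here. Membership goes by the changing bonds and by which of them share an atom, not by what else the molecules bear; the largest member has 10 non-hydrogen atoms.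

Which bonds are those in this case? C5-C6 forms, joining the carbon with the methyl group to the carbon with the amino group. C7-N9 forms, joining the aldehyde carbon to the nitrogen. C5-C7 breaks, and C6-N9 drops to a single bond. Where do these four bonds meet? At C5, C6, N9 and C7, the reacting atoms, which form a ring of four atoms at the saddle point. And what do you get from the two molecules? You get one open-chain product. C5 now bears C6 in place of C7. C6 now bears C5, N9, the amino group and its hydrogen. N9 now links C6 to C7, and C7 is a formyl carbon on nitrogen.

One level throughout, B3LYP-D3(BJ)/def2-SVP, geometries and harmonic frequencies included; 298.15 K, ideal gases at 1 atm each; in this class two molecules meet at the saddle point; each barrier is taken from the separated molecules. A Gibbs free energy of activation adds to the electronic barrier the changes in zero-point energy, thermal enthalpy and, times minus the temperature, entropy. This step's barrier: 52.7 kcal/mol in electronic energy, 66.2 kcal/mol in free energy; the correction is +13.5 kcal/mol. At the saddle point the two partners travel and tumble as one body; the free motion that is lost shows in the entropy term, +13.6 kcal/mol by itself. Over 41 counted steps of the class: a median correction of +13.5 kcal/mol, +12.0 kcal/mol to +14.2 kcal/mol for four in five; this step's correction lies inside that range. A margin of 1.5 kcal/mol around the electronic barrier plus 13.5 kcal/mol took in at least four in five of these steps: keep it for a further step. Checked on this step itself: 66.2 kcal/mol from the rule, 66.2 kcal/mol from the calculation, a distance of 0.0 kcal/mol, inside the margin.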